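How close did a forecast made from the structures alone come for this step?

Let us begin with what the forecaster could see, and what it could not. It had the two molecules, the bonds that change, the level and the medium, and it had no number from the calculation. Here is the step as drawn: `C[CH2:9][OH:6].Fc1c(F)c(F)c([C:4](C(F)(F)F)=[O:1])c(F)c1F>>C[CH:9]=[O:6].Fc1c(F)c(F)c([C@@H:4](C(F)(F)F)[OH:1])c(F)c1F`.

The step drawn here, read from left to right, is an uncatalysed transfer of two hydrogens from an alcohol to a carbonyl group.

Partner A is `C[CH2:9][OH:6]`, which bears H6, O6, H9 and C9, and partner B is `[O:1]=[C:4](c1c(F)c(F)c(F)c(F)c1F)C(F)(F)F`, which bears O1 and C4. Read the drawing slowly. In partner A, C9 carries a methyl group, H9 and O6, and O6 carries H6. In partner B, C4 carries a trifluoromethyl group, a pentafluorophenyl ring and a double bond to O1. Across the arrow, H9-C9 and O6-H6 break, while H9-C4 and H6-O1 form. C4-O1 drops to a single bond, and C9-O6 rises to a double bond.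

The forecaster reasoned that both hydrogens would have to move in one act, with no metal or base to help. It reasoned that the trifluoromethyl group and the pentafluorophenyl ring should pull electron density from C4. The forecaster expected this to bring the barrier down from that of an ordinary ketone. It judged that paying for both transfers at once should still be costly. For the geometry, the forecaster expected H9 to sit near the midpoint between C9 and C4. It thought that H6 would still stand closer to O6 than to O1. It reasoned that the step should not be strongly exothermic, and it concluded that the transition state should be central.

Now for the calculation, beginning with energy. The setting, unless another is named: electronic energy, ωB97M-V/def2-TZVP//B3LYP-D3(BJ)/def2-SVP, the gas phase, with a barrier measured from the separated molecules. Deforming the two molecules comes at a price, and the attraction between them answers it: the 37.2 kcal/mol of electronic energy to distort partner A, the 15.8 kcal/mol of electronic energy to distort partner B and the electronic interaction energy of -39.7 kcal/mol between them add up to the barrier of 13.3 kcal/mol in electronic energy above the separated molecules at B3LYP-D3(BJ)/def2-SVP in the gas phase. Between the two partners, the electronic distortion energy of partner A at B3LYP-D3(BJ)/def2-SVP in the gas phase, 37.2 kcal/mol, is larger than that of partner B, 15.8 kcal/mol.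

The height of the step comes out as a barrier of 22.4 kcal/mol in electronic energy above the separated molecules at ωB97M-V/def2-TZVP//B3LYP-D3(BJ)/def2-SVP in the gas phase. The blind forecast of 31.0 kcal/mol for the barrier in electronic energy above the separated molecules at ωB97M-V/def2-TZVP//B3LYP-D3(BJ)/def2-SVP in the gas phase proved 8.6 kcal/mol too high. The step as a whole comes with a reaction energy of -11.1 kcal/mol in electronic energy between the separate, relaxed molecules of the two sides at ωB97M-V/def2-TZVP//B3LYP-D3(BJ)/def2-SVP in the gas phase.

Next comes the geometry. Partner A starts with H9-C9 at 1.11 Å at the reactant end of the path and O6-H6 at 0.97 Å. Around H9, the saddle point has H9-C4 at 1.33 Å at the transition state and H9-C9 at 1.35 Å. The forecast of 1.32 Å for H9-C9 proved 0.03 Å too short, which counts as a hit.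

Between the two oxygens, the optimised structure has O6-H6 at 1.11 Å and H6-O1 at 1.30 Å. The forecast of 1.20 Å for H6-O1 proved 0.10 Å too short, which counts as a hit.

Lengths alone leave open how far each bond has travelled, and for that we need a measure of bonding. Here the bond orders are of Wiberg's kind, in the IAO basis and the charges are IAO charges, at B3LYP-D3(BJ)/def2-SVP. At the saddle point, the bond order of H9-C9 at the transition state, 0.44, is smaller than that of O6-H6, 0.54. On the receiving side, the bond order of H6-O1 at the transition state, 0.33, is smaller than that of H9-C4, 0.47. Charge has moved as well: partner A has given up 0.31 e of charge at the transition state, and partner B has taken up 0.31 e of charge at the transition state.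

What remains is the overall look of the saddle point. The path has a single stage, and along the path H9-C9 and O6-H6 change together. H9-C9 and H9-C4 are about equally far along at the transition state. For the other hydrogen, at the transition state, O6-H6 and H6-O1 are about equally far along. On average the four forming and breaking bonds stand at 46% of their change in bond order at the transition state. The blind forecast that the transition state would be central holds: this is a central transition state.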